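`c1ccc(C[C:4]2=[CH:5][CH2:3]S[CH2:8]2)cc1`

Notes to self: one saddle point, several numbers that all get called the barrier.

Start with the drawing. The ring holds five atoms: sulfur, C3, C5, C4 and C8. Sulfur sits between C3 and C8, two methylene carbons; H3 is on C3 and H8 is on C8. C3 has C5 as its other ring neighbour, and C8 has C4. The benzyl group hangs on C4, and C4-C5 is the drawn double bond of the ring. The step as drawn is `c1ccc(C[C:4]2=[CH:5][CH2:3]S[CH2:8]2)cc1>>c1ccc(C[c:4]2[cH:5][cH:3]s[cH:8]2)cc1.[H][H]`. As drawn, from left to right, this step is a loss of dihydrogen from a five-membered ring (a 1,4-elimination across the ring). Reading across the arrow, C3-H3 and H8-C8 break and H8-H3 forms. In the ring, C8-C4 and C5-C3 each rise to a double bond, and C4-C5 drops to a single bond.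

Open points: how high is the saddle point for this? How far does that figure move with the kind of energy, with the level, with a solvent continuum? And where does the step end?

What follows is electronic energy at ωB97M-V/def2-TZVP on geometries from B3LYP-D3(BJ)/def2-SVP in the gas phase, with each barrier counted from the reactant at its lowest located minimum, wherever nothing else is named. The baseline climb comes out as a barrier of 64.0 kcal/mol at ωB97M-V/def2-TZVP//B3LYP-D3(BJ)/def2-SVP in the gas phase, in electronic energy, above the reactant at its lowest located minimum.

Now the kind of energy, one term at a time. Zero-point energy comes in with a barrier of 59.4 kcal/mol at ωB97M-V/def2-TZVP//B3LYP-D3(BJ)/def2-SVP in the gas phase, in electronic energy with zero-point energy, above the reactant at its lowest located minimum. Enthalpy brings a barrier of 58.9 kcal/mol at ωB97M-V/def2-TZVP//B3LYP-D3(BJ)/def2-SVP in the gas phase, in enthalpy, above the reactant at its lowest located minimum. Free energy brings a barrier of 60.2 kcal/mol at ωB97M-V/def2-TZVP//B3LYP-D3(BJ)/def2-SVP in the gas phase, in free energy (harmonic, 1 atm), above the reactant at its lowest located minimum. The other treatment of the low modes gives a barrier of 60.0 kcal/mol at ωB97M-V/def2-TZVP//B3LYP-D3(BJ)/def2-SVP in the gas phase, in free energy (low modes after Grimme, 1 atm), above the reactant at its lowest located minimum.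

The standard state of a free energy for a dissolved species is the reference concentration at which that free energy is quoted, in place of a reference pressure. On that footing the saddle point stands at a barrier of 60.2 kcal/mol at ωB97M-V/def2-TZVP//B3LYP-D3(BJ)/def2-SVP in the gas phase, in free energy (harmonic, 1 M), above the reactant at its lowest located minimum. With the low modes handled the other way, the calculation has a barrier of 60.0 kcal/mol at ωB97M-V/def2-TZVP//B3LYP-D3(BJ)/def2-SVP in the gas phase, in free energy (low modes after Grimme, 1 M), above the reactant at its lowest located minimum.

Next, same geometries, other levels: on the geometries optimised at B3LYP-D3(BJ)/def2-SVP, the saddle point's and those of the minima on both sides, the barrier in electronic energy above the reactant at its lowest located minimum in the gas phase comes to 61.0 kcal/mol at B3LYP-D3(BJ)/def2-SVP, 68.0 kcal/mol at B3LYP/6-31G(d), 68.2 kcal/mol at M06-2X/6-31G(d), 67.2 kcal/mol at ωB97X-D/6-311+G(d,p) and 64.0 kcal/mol at ωB97M-V/def2-TZVP. Now the shifts one by one, each against the level of the geometries. First, going from B3LYP-D3(BJ)/def2-SVP to B3LYP/6-31G(d)//B3LYP-D3(BJ)/def2-SVP, in electronic energy in the gas phase, raises the barrier, counted from the reactant at its lowest located minimum, by 7.0 kcal/mol. Second, going from B3LYP-D3(BJ)/def2-SVP to M06-2X/6-31G(d)//B3LYP-D3(BJ)/def2-SVP, in electronic energy in the gas phase, raises the barrier, counted from the reactant at its lowest located minimum, by 7.2 kcal/mol. Third, going from B3LYP-D3(BJ)/def2-SVP to ωB97X-D/6-311+G(d,p)//B3LYP-D3(BJ)/def2-SVP, in electronic energy in the gas phase, raises the barrier, counted from the reactant at its lowest located minimum, by 6.2 kcal/mol.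

Last, the solvent continua, four of them. At B3LYP-D3(BJ)/def2-SVP, in electronic energy, a conductor-like polarizable continuum model of acetonitrile in place of the gas phase moves the barrier, counted from the reactant at its lowest located minimum, by 0.2 kcal/mol: the two values count as about the same. With the second model, at B3LYP-D3(BJ)/def2-SVP, in electronic energy, the SMD (solvation model based on density) continuum model of acetonitrile in place of the gas phase moves the barrier, counted from the reactant at its lowest located minimum, by 0.4 kcal/mol: the two values count as about the same. For the other solvent, at B3LYP-D3(BJ)/def2-SVP, in electronic energy, a conductor-like polarizable continuum model of toluene in place of the gas phase moves the barrier, counted from the reactant at its lowest located minimum, by 0.1 kcal/mol: the two values count as about the same. Its second model completes the set: at B3LYP-D3(BJ)/def2-SVP, in electronic energy, the SMD (solvation model based on density) continuum model of toluene in place of the gas phase moves the barrier, counted from the reactant at its lowest located minimum, by 0.6 kcal/mol: the two values count as about the same.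

Now the far end of the path. The step has a 15.2 kcal/mol reaction energy at B3LYP-D3(BJ)/def2-SVP in the gas phase, in electronic energy, between the minima at the two ends of the path. It also has a 15.7 kcal/mol reaction energy at ωB97M-V/def2-TZVP//B3LYP-D3(BJ)/def2-SVP in the gas phase, in electronic energy, between the minima at the two ends of the path.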